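`C[NH:5][C:2](C)(C)[C:6](N)=[O:1]`

In the reactant, C2 carries two methyl groups and the methylamino nitrogen N5. C2 is also joined to the carbonyl carbon C6, which bears the oxygen O1 and an amino group. The step as drawn is `C[NH:5][C:2](C)(C)[C:6](N)=[O:1]>>C[NH:5][C:6]1(N)[O:1][C:2]1(C)C`. In the product C6 carries both nitrogens, and O1 links C6 to C2. That product has a three-membered ring of two carbons and one oxygen. N5-C6 forms, C2-O1 forms and C2-N5 breaks, while C6-O1 drops to a single bond.

The forecaster reasoned that the lone pair of the amide nitrogen would lose its delocalization into the carbonyl group as C6-O1 gave up its double bond. It expected the barrier to carry that cost. It pictured N5 passing through a bridged three-center geometry over the carbon-carbon bond, and it expected that passage to add to the barrier. The forecaster judged that the product ring would offer no compensating conjugation. The forecaster concluded that the step should be strongly uphill and that the transition state should be late. The forecaster argued that O1 could not attack C2 until electron density at C2 was released. It reasoned that the departure of N5 from C2 should come at the start and should leave a carbocation-like C2 for O1 to trap. It expected C2-N5 to change before C2-O1. It pictured two stages over a single transition state, migration and then closure.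

The calculation follows the path from the reactant end to the product end. What follows is electronic energy at B3LYP-D3(BJ)/def2-SVP in the gas phase wherever nothing else is named, with each barrier counted from the minimum at the reactant end of the path. Bond orders are Wiberg bond orders in the IAO basis. Start with N5 and C6: at 24% of the stretch of the path in which the bonds change the electronic energy at B3LYP-D3(BJ)/def2-SVP in the gas phase is 47.0 kcal/mol above the minimum at the reactant end of the path, with N5-C6 at 1.74 Å (bond order 0.44), C2-O1 at 2.40 Å (0.07), C2-N5 at 1.64 Å (0.82).

Where on the path does the transition state stand? The transition state comes at 63% of the stretch of the path in which the bonds change. The blind forecast that the transition state would be late holds: judged by how far the bond changes have come, the transition state is late. How does C2-O1 stand there? N5-C6 is further along than C2-O1 at the transition state, and C2-N5 is further along than C2-O1 at the transition state.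

How high is the barrier? The calculation gives a barrier in electronic energy above the minimum at the reactant end of the path at ωB97M-V/def2-TZVP//B3LYP-D3(BJ)/def2-SVP in the gas phase that comes to 78.5 kcal/mol. Beside it stands a barrier in electronic energy above the minimum at the reactant end of the path at B3LYP-D3(BJ)/def2-SVP in the gas phase that comes to 76.3 kcal/mol. The blind forecast of 60.0 kcal/mol for the barrier in electronic energy above the minimum at the reactant end of the path at B3LYP-D3(BJ)/def2-SVP in the gas phase lies 16.3 kcal/mol under the calculated value.

Do the bonds change together or one after the other? Along the path C2-O1 lags behind N5-C6. N5-C6 reaches half of its change at 32% of the stretch of the path in which the bonds change, C2-N5 reaches half of its change at 50% of that stretch, and C2-O1 reaches half of its change at 75% of that stretch. As for the sequence, the blind forecast that C2-N5 would change before C2-O1 along the path holds: along the path C2-N5 changes before C2-O1. On the shape of the profile, the forecast that the path would run in two stages does not hold: the path runs in one stage.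

Attention now turns to C2-O1: at 75% of the stretch of the path in which the bonds change the electronic energy at B3LYP-D3(BJ)/def2-SVP in the gas phase is 74.1 kcal/mol above the minimum at the reactant end of the path, with N5-C6 at 1.46 Å (bond order 0.91), C2-O1 at 2.12 Å (0.48), C2-N5 at 2.38 Å (0.16). At 75% of that stretch the path is not yet at its end: the energy there lies 41.1 kcal/mol above the minimum at the product end of the path. The step has a reaction energy in electronic energy between the minima at the two ends of the path at B3LYP-D3(BJ)/def2-SVP in the gas phase that comes to 33.0 kcal/mol.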